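`FC(F)[C@@H:3]1[CH:6]=[N:8][CH2:5]1>>FC(F)/[CH:3]=[CH:6]\[N:8]=[CH2:5]`

`CCOC(=O)[C@H:3]1[CH:6]=[N:8][CH2:5]1>>CCOC(=O)/[CH:3]=[CH:6]\[N:8]=[CH2:5]`

Read from left to right, both reactions drawn here are of one class: each is a four-electron ring opening of a 1-azetine.

One group separates the two structures: the difluoromethyl member carries a difluoromethyl group on C3, and the ethoxycarbonyl member carries an ethyl ester group there, joined through its carbonyl carbon. Both reactants are four-membered rings holding one nitrogen atom and one carbon-nitrogen double bond. The ring atoms run C3, C6, N8, C5 and back to C3; C6 bears one hydrogen and C5 is a methylene carbon. In both reactions C3-C5 breaks and the ring opens. C3-C6 rises to a double bond, C6-N8 drops to a single bond, and N8-C5 rises to a double bond. The changed group stands directly on C3, an atom of the breaking bond. Each product is an open chain ending in a methylene carbon, C5, with the group on C3 and N8 drawn cis across the C3-C6 double bond.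

Either member's barrier starts from the reactant at its lowest located minimum; a gap is called only where it is larger than 1.0 kcal/mol; both kinds of energy are asked on one set of geometries, optimised at B3LYP-D3(BJ)/def2-SVP, with the harmonic frequencies from there; the numbers compared are barriers at B3LYP-D3(BJ)/def2-SVP in the gas phase; a free energy here means 298.15 K and an ideal gas at 1 atm for every molecule.

In electronic energy one finds a barrier of 34.7 kcal/mol for the difluoromethyl member and of 31.6 kcal/mol for the ethoxycarbonyl member: the two lie 3.1 kcal/mol apart, and the ethoxycarbonyl member has the lower barrier.

For the difluoromethyl member the barrier in free energy is 33.2 kcal/mol, for the ethoxycarbonyl member it is 30.8 kcal/mol; the ethoxycarbonyl member's is the lower by 2.4 kcal/mol.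

From electronic energy to free energy the difluoromethyl member's barrier moves by -1.5 kcal/mol and the ethoxycarbonyl member's by -0.8 kcal/mol; with its sign, as the ethoxycarbonyl member's barrier less the difluoromethyl member's, the gap reads -3.1 kcal/mol and then -2.4 kcal/mol: a move of 0.7 kcal/mol.

Over 399 counted pairs, made of 336 reactions of this class, barriers move by 1.6 kcal/mol in the median, gaps by 0.3 kcal/mol, each taken without its sign; in eight of ten pairs the gap moves by 0.7 kcal/mol at most; 266 of the pairs have a gap that is called in electronic energy: in free energy the order is kept in 251 of these, turned round in none and too close to call in 15; this pair is one of those counted.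

Turning to a further pair of the class, the gap in free energy is estimated as the gap in electronic energy, plus or minus 0.7 kcal/mol in eight cases of ten; against a gap's 0.3 kcal/mol, a barrier's own median move is 1.6 kcal/mol: twice as much or more; how true the harmonic treatment is lies outside these numbers.

The gap of this pair moves by 0.7 kcal/mol, which lies within the 0.7 kcal/mol of eight in ten; the ethoxycarbonyl member has the lower barrier in electronic energy and in free energy alike: the order holds.

How often such an estimate holds was counted on some computed cases of the class; for further cases it may hold less often.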